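`[CH:5]#[N+:2][O-:7].CC[C:6]#[C:3]C>>CC[c:6]1[o:7][n:2][cH:5][c:3]1C`

`C[C:5]#[N+:2][O-:7].CC[C:6]#[C:3]C>>CC[c:6]1[o:7][n:2][c:5](C)[c:3]1C`

One class holds both reactions shown: taken from left to right as drawn, either one is a 1,3-dipolar cycloaddition of a nitrile oxide to an alkyne.

The single change between the two: C5 carries a hydrogen in the hydrogen member and a methyl group in the methyl member. Left-hand side of each: two molecules. One is the nitrile oxide, with C5 triple-bonded to N2 and N2 bonded to O7, positive charge on N2, negative on O7. The other is the alkyne, with C6 and C3 joined by the triple bond, an ethyl group on C6 and a methyl group on C3. Right-hand side of each: one molecule, a five-membered ring running O7, N2, C5, C3, C6. Two bonds are new, C5-C3 and O7-C6. No connection between atoms is gone; C5-N2 and C3-C6, triple on the left, are ring bonds on the right, and the two formal charges are gone. The changed group sits directly on C5 on both sides, and C5 is an atom whose bonds change; on the right it stands in the ring between N2 and C3.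

What is compared throughout is the electronic reaction energy at B3LYP-D3(BJ)/def2-SVP; one definition serves both members: right-hand side less left-hand side, taken between the separate, relaxed molecules of the two sides; the four numbers rest on the structures optimised in the gas phase; two reaction energies within 1.0 kcal/mol of each other are too close to call; otherwise the more negative one is named as the lower. The hydrogen member has a reaction energy of -80.2 kcal/mol in the gas phase, the methyl member one of -79.3 kcal/mol; with a difference of 0.9 kcal/mol no lower member is named. In a conductor-like polarizable continuum model of toluene the reaction energy of the hydrogen member is -79.4 kcal/mol and that of the methyl member -78.2 kcal/mol; the two differ by 1.2 kcal/mol, with the hydrogen member the lower. The methyl member's reaction energy less the hydrogen member's equals the energy of an exchange on paper, in which the methyl member's reaction runs forwards and the hydrogen member's backwards. The step from the gas phase to the conductor-like model of toluene changes the reaction energy of the hydrogen member by +0.8 kcal/mol and that of the methyl member by +1.1 kcal/mol; the difference reads +0.9 kcal/mol in the gas phase and +1.2 kcal/mol in the conductor-like model of toluene and so changes by 0.3 kcal/mol. For this class the count runs over 101 pairs, which draw on 82 reactions: a pair's difference changes by a median of 0.2 kcal/mol, against 1.2 kcal/mol for a reaction energy alone, both as sizes; in eight pairs out of ten the change is 0.5 kcal/mol or less; 61 pairs can be ranked in the gas phase, and in the conductor-like model of toluene the ranking is unchanged in 58, reversed in none and lost, as too close, in 3; this pair is one of the pairs counted for the class. For one more pair from the class, the difference in the conductor-like model of toluene can be put equal to the one in the gas phase, a rule that is off by 0.5 kcal/mol or less eight times out of ten; of the 61 ranked pairs the ranking survives in 58; one reaction energy alone shifts by 1.2 kcal/mol in the median, at least double the 0.2 kcal/mol of a difference; what is measured is the change of medium, not the error of the continuum model. For this pair the rule is off by 0.3 kcal/mol, a miss within the 0.5 kcal/mol that covers eight pairs in ten; in the gas phase no lower member can be named, while in the conductor-like model of toluene the hydrogen member lies lower.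

How often such an estimate holds was counted on some computed cases of the class; for further cases it may hold less often.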